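`C=[CH:9][O:7][C:2](=O)[NH:1]N`

The reacting atoms N1, C2, O7 and C9 form a ring of four atoms at the saddle point of the step `C=[CH:9][O:7][C:2](=O)[NH:1]N>>O=[C:2]=[O:7].C=[CH:9][NH:1]N`. A carbon-nitrogen bond forms, a carbon-nitrogen bond breaks, a carbon-oxygen bond breaks and a carbon-oxygen single bond becomes a double bond: this step and the other members of its class, steps that start from one molecule, taken from two public data sets and computed anew, share this pattern of bonds. The class takes in which changing bonds share an atom and leaves out all else in a structure; in size the members go up to 10 non-hydrogen atoms. The reactant, `C=[CH:9][O:7][C:2](=O)[NH:1]N`, is a single open-chain molecule. Its carbonyl carbon, C2, bears a doubly bonded oxygen and single bonds to O7 and to N1. O7 links C2 to C9 and carries nothing else. C9 is the inner carbon of a vinyl group: it has one hydrogen and a double bond to a methylene end. N1 carries one hydrogen and an amino group, joined to it by a nitrogen-nitrogen single bond. In the step, C9-O7 breaks and N1-C2 breaks, N1-C9 forms, and C2-O7 rises to a double bond. One molecule thereby gives two. The first product, `O=[C:2]=[O:7]`, is carbon dioxide, in which C2 bears two double bonds to oxygen, one of them to O7. The second product, `C=[CH:9][NH:1]N`, holds the new bond N1-C9: the vinyl group now stands on N1, and C9 bears nitrogen where the reactant had oxygen. The two barriers are taken from the minimum at the reactant end of the path; one level serves throughout, B3LYP-D3(BJ)/def2-SVP in the gas phase, for geometries and harmonic frequencies too; in this class one molecule passes through the saddle point. Vibrations keep half a quantum each even at absolute zero: the zero-point energy; its change on the way to the saddle point goes into the barrier. In electronic energy the barrier is 57.5 kcal/mol, with zero-point energy 55.9 kcal/mol: this step's correction comes to -1.6 kcal/mol. Four in five of 123 counted steps of the class show a correction from -2.9 kcal/mol to -1.2 kcal/mol, median -1.9 kcal/mol; this step's correction lies inside that range. A margin of 1.0 kcal/mol around the electronic barrier less 1.9 kcal/mol took in at least four in five of these steps: keep it for a further step. 57.5 kcal/mol less 1.9 kcal/mol leaves 55.6 kcal/mol; computed: 55.9 kcal/mol; the gap, 0.3 kcal/mol, lies inside the margin.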